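How high is the barrier of the step `C[C:6]1=[CH:2]CC[CH:4]=[CH:7]1.COC(=O)[C:9]#[C:5]C>>COC(=O)[C:9]1=[C:5](C)[C@@H:4]2CC[C@H:2]1[C:6](C)=[CH:7]2` at each level of theory used for it, and what does going from the level of the geometry to each other level do to that barrier?

At the saddle point of this step the reacting atoms form a ring of six atoms: C2, C6, C7, C4, C5 and C9. The structures as drawn say what must change around it. The ring of `C[C:6]1=[CH:2]CC[CH:4]=[CH:7]1` carries a methyl group on C6, and `COC(=O)[C:9]#[C:5]C` carries the ester group on C9 and a methyl group on C5. Two bonds form, C2-C9 and C4-C5. C2-C6 drops to a single bond, C7-C4 drops to a single bond, and C6-C7 rises to a double bond. C9-C5 is drawn triple in the alkyne and double in the product.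

The saddle point and the minima on both sides were optimised at B3LYP-D3(BJ)/def2-SVP in the gas phase, and every other level is a single point on those geometries. What does each other level do to the barrier? What barrier and what reaction energy stand at each level?

As drawn, from left to right, this step is a Diels-Alder reaction with an alkyne as the dienophile. Turning an acyl group about its bond to the alkyne carbon can give more than one saddle point, and only one of them is given here, so its barrier is not shown to be the lowest; in a check of twelve reactions of ester and ketone alkynes (b3lyp-d3bj with def2-svp, three starts each, one group turned) two or three were found, the next about as high as the lowest on ten.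

Now the energies. Unless something else is named, an energy here is an electronic energy at B3LYP-D3(BJ)/def2-SVP in the gas phase and a barrier is counted from the separated molecules.

The shifts come ahead of the barriers. Begin with the dispersion term: at B3LYP-D3(BJ)/def2-SVP, in electronic energy, the D3(BJ) dispersion term lowers the barrier, counted from the separated molecules, by 11.8 kcal/mol. The four remaining levels form two pairs, each pair with one functional and two basis sets. For the first pair, in electronic energy in the gas phase, the change from B3LYP-D3(BJ)/def2-SVP to M06-2X/6-31G(d)//B3LYP-D3(BJ)/def2-SVP raises the barrier, counted from the separated molecules, by 3.9 kcal/mol. With the second basis set of that pair, in electronic energy in the gas phase, the change from B3LYP-D3(BJ)/def2-SVP to M06-2X/6-311+G(d,p)//B3LYP-D3(BJ)/def2-SVP raises the barrier, counted from the separated molecules, by 5.4 kcal/mol. Turning to the other pair, in electronic energy in the gas phase, the change from B3LYP-D3(BJ)/def2-SVP to ωB97X-D/def2-SVP//B3LYP-D3(BJ)/def2-SVP raises the barrier, counted from the separated molecules, by 5.3 kcal/mol. For its second basis set, in electronic energy in the gas phase, the change from B3LYP-D3(BJ)/def2-SVP to ωB97X-D/6-311+G(d,p)//B3LYP-D3(BJ)/def2-SVP raises the barrier, counted from the separated molecules, by 7.5 kcal/mol.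

The barriers themselves stand in the same order of levels. The starting point is a barrier that comes to 14.3 kcal/mol in electronic energy above the separated molecules at B3LYP-D3(BJ)/def2-SVP in the gas phase. Next comes a barrier that comes to 26.1 kcal/mol in electronic energy above the separated molecules at B3LYP/def2-SVP//B3LYP-D3(BJ)/def2-SVP in the gas phase. The first pair opens with a barrier that comes to 18.2 kcal/mol in electronic energy above the separated molecules at M06-2X/6-31G(d)//B3LYP-D3(BJ)/def2-SVP in the gas phase. It closes with a barrier that comes to 19.7 kcal/mol in electronic energy above the separated molecules at M06-2X/6-311+G(d,p)//B3LYP-D3(BJ)/def2-SVP in the gas phase. The other pair opens with a barrier that comes to 19.6 kcal/mol in electronic energy above the separated molecules at ωB97X-D/def2-SVP//B3LYP-D3(BJ)/def2-SVP in the gas phase. It closes with a barrier that comes to 21.8 kcal/mol in electronic energy above the separated molecules at ωB97X-D/6-311+G(d,p)//B3LYP-D3(BJ)/def2-SVP in the gas phase.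

The reaction energies remain, again level by level in that order. The level of the geometry carries a reaction energy that comes to -57.4 kcal/mol in electronic energy between the separate, relaxed molecules of the two sides at B3LYP-D3(BJ)/def2-SVP in the gas phase. Next comes a reaction energy that comes to -46.7 kcal/mol in electronic energy between the separate, relaxed molecules of the two sides at B3LYP/def2-SVP//B3LYP-D3(BJ)/def2-SVP in the gas phase. The first pair begins with a reaction energy that comes to -59.2 kcal/mol in electronic energy between the separate, relaxed molecules of the two sides at M06-2X/6-31G(d)//B3LYP-D3(BJ)/def2-SVP in the gas phase. Its second member has a reaction energy that comes to -54.5 kcal/mol in electronic energy between the separate, relaxed molecules of the two sides at M06-2X/6-311+G(d,p)//B3LYP-D3(BJ)/def2-SVP in the gas phase. The other pair begins with a reaction energy that comes to -62.6 kcal/mol in electronic energy between the separate, relaxed molecules of the two sides at ωB97X-D/def2-SVP//B3LYP-D3(BJ)/def2-SVP in the gas phase. Its second member has a reaction energy that comes to -56.3 kcal/mol in electronic energy between the separate, relaxed molecules of the two sides at ωB97X-D/6-311+G(d,p)//B3LYP-D3(BJ)/def2-SVP in the gas phase.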